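The reaction as drawn is `C[N+:8](=[CH2:4])[C-:5](C(F)(F)F)[C:7](C1CCCC1)=[O:2]>>C[N:8]1[CH2:4][O:2][C:7](C2CCCC2)=[C:5]1C(F)(F)F`. As drawn, from left to right, this step is a ring closure of an acyl azomethine ylide to a 4-oxazoline. Three substituents sit on or next to the reacting atoms of the reactant. N8 carries a methyl group and is bonded to two further carbons: the methylene carbon C4, through a double bond, and C5, through a single bond. N8 bears a formal positive charge and C5 a formal negative charge. C5 also carries a trifluoromethyl group and is bonded to the acyl carbon C7. C7 carries a cyclopentyl group and is double-bonded to the carbonyl oxygen O2. The open chain of C4, N8, C5, C7 and O2 has the methylene carbon at one end and the carbonyl oxygen at the other, and these are the two atoms that join. The new bond C4-O2 forms between them. N8-C4 drops to a single bond. C7-O2 drops to a single bond. C5-C7 rises to a double bond. The product contains a five-membered ring made up of N8, C4, O2, C7 and C5. Neither N8 nor C5 bears a formal charge in the product. O2 has two carbon neighbours there, C4 and C7, and N8 has three, C4, C5 and its methyl carbon. The structures are the gas-phase ones throughout, and a solvent model is laid on them in single-point calculations; barriers are heights above the reactant at its lowest located minimum; all barriers rest on electronic energies from B3LYP-D3(BJ)/def2-SVP. This step's barrier stands at 4.1 kcal/mol in the gas phase and at 5.1 kcal/mol in a conductor-like polarizable continuum model of acetonitrile, and the shift is +1.0 kcal/mol. Taking the 55 counted steps of the class together, this change of medium moves the barrier by +1.2 kcal/mol in the median; +0.4 kcal/mol to +2.0 kcal/mol covers eight of ten steps; this step belongs to those counted and lies within that span. If a further step of this class is in question, its barrier in the gas phase plus 1.2 kcal/mol stands for the one in the conductor-like model of acetonitrile, in most cases within 0.8 kcal/mol, the farthest that the span runs from its median; no error of a continuum model is in that margin, only the spread of the shift; more than half of the median shift is margin here (0.8 kcal/mol of 1.2 kcal/mol): the direction carries to a further step, the size much less so. Taking this step as the case, 4.1 kcal/mol plus 1.2 kcal/mol is 5.3 kcal/mol; the barrier computed in the conductor-like model of acetonitrile is 5.1 kcal/mol, so that 0.2 kcal/mol lies between the two, inside the margin; without the 1.2 kcal/mol of the rule the gap is 1.0 kcal/mol.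

How often such an estimate holds was counted on some computed cases of the class; for further cases it may hold less often.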